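`C[S@+:5]([CH2-:7])[CH2:1][CH:4](c1ccco1)c1ccco1`

In the reactant, C4 carries two furan rings, each attached through the ring carbon next to the ring oxygen, and one hydrogen, H4. The methylene carbon C1 links C4 to S5, a sulfur with a formal positive charge that also bears a methyl group and C7, a methylene carbon with a formal negative charge. S5 thus holds three different carbon groups, and the drawing gives it a defined configuration. The reaction as drawn is `C[S@+:5]([CH2-:7])[CH2:1][CH:4](c1ccco1)c1ccco1>>C[S:5][CH3:7].c1coc([C:4](c2ccco2)=[CH2:1])c1`. As drawn, from left to right, this step is an alpha',beta elimination of a free sulfonium ylide over five centres, the ylide carbon taking the beta hydrogen, giving an alkene and a sulfide.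

The left side holds one molecule, the ylide `[CH2-:7][S@@+:5](C)[CH2:1][CH:4](c1ccco1)c1ccco1`, neutral overall, with its two opposite formal charges on the adjacent atoms S5 and C7. The right side holds two molecules. One is dimethyl sulfide, `C[S:5][CH3:7]`, in which S5 is a neutral sulfur and C7 is a methyl carbon. The other is the alkene `[CH2:1]=[C:4](c1ccco1)c1ccco1`, in which C1 is a terminal methylene end and C4 bears both furan rings. On the product side, H4-C7 is the new bond. The H4-C4 bond is lost, and the C1-S5 bond breaks, which parts the two molecules. C4-C1 rises to a double bond. Neither formal charge remains in the products. At the transition state, H4, C4, C1, S5 and C7 form a ring of five atoms.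

The class is one in which one molecule becomes two; the level is B3LYP-D3(BJ)/def2-SVP in the gas phase, for geometries and harmonic frequencies too; a reaction energy here is the product side's energy less the reactant side's, taken between the separate, relaxed molecules of the two sides. In electronic energy the reaction energy is -40.3 kcal/mol, with zero-point energy -41.2 kcal/mol: this step's correction comes to -0.9 kcal/mol. Zero-point energy is what vibrations hold even at absolute zero; where one molecule splits, some of its vibrations turn into translation and rotation of the two parts, which takes from the product side's zero-point energy. Taking every class together, over 8,144 computed steps in which one molecule becomes two, none larger than 24 non-hydrogen atoms, the correction has a median of -3.8 kcal/mol, and four in five lie between -5.0 kcal/mol and -2.4 kcal/mol; for a step whose class is not counted, that gives: electronic reaction energy less 3.8 kcal/mol, margin 1.4 kcal/mol. -1.2 kcal/mol is the median correction of 50 counted steps of this one class; four in five of them lie from -1.7 kcal/mol to -1.0 kcal/mol; this step lies over that range. For a further step of the class: take 1.2 kcal/mol off its electronic reaction energy to obtain the one with zero-point energy; margin 0.5 kcal/mol, that range's farthest reach from its median; a margin here is on the correction alone, not on the reaction energy's own accuracy. For this step the count of molecules alone leads to -44.1 kcal/mol, the calculation to -41.2 kcal/mol: a gap of 2.9 kcal/mol, outside the count's margin of 1.4 kcal/mol. With the class known, -40.3 kcal/mol less 1.2 kcal/mol comes to -41.5 kcal/mol, which leaves 0.3 kcal/mol to the computed -41.2 kcal/mol, inside the class's margin of 0.5 kcal/mol; here the class's rule comes nearer; since the class's margin is the longer side of the class's range, a step beyond the end nearer the median can still lie inside that margin.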